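How far along its path does the saddle point of this step lie, and does it stand where the saddle points of its class stand?

Start at the reactant end of the path, where the two partners lie in their complex and every bond is still as drawn. The whole change reads `C[C:8](=[O:6])[CH:7]=[C:3]=[O:2].Brc1ccc([C:4]#[CH:5])cc1>>C[c:8]1[o:6][cH:5][c:4](-c2ccc(Br)cc2)[c:3](=[O:2])[cH:7]1`. The step drawn here, read from left to right, is a [4+2] cycloaddition of an alpha-oxoketene with an alkyne to a 4H-pyran-4-one.

Take the left side one molecule at a time. In the alpha-oxoketene, O6 is a ketone oxygen, double-bonded to C8. C8 carries a methyl group and is joined by a single bond to C7. C7 bears one hydrogen and links C8 to C3. C3 is the ketene carbon: it has a double bond to C7 and a double bond to O2, and it bears no hydrogen and no carbon group of its own. Read along the chain, O6, C8, C7 and C3 are the four atoms that react, and the ends of that unit are O6 and C3.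

The partner is a terminal alkyne. C5 bears a hydrogen and is joined by the triple bond to C4. C4 bears a phenyl ring, and the bromine stands on the ring carbon across from the one bonded to C4.

Now mark what must change to reach the right side. Two bonds form: O6-C5 and C3-C4. The ketone oxygen therefore goes to the alkyne carbon that bears the hydrogen, and the ketene carbon goes to the alkyne carbon that bears the aryl group. As drawn, no bond breaks. The other changes are changes of order. O6-C8 drops to a single bond, and so does C7-C3. C8-C7 rises to a double bond. C5-C4 drops to a double bond. O2 stays on C3, now as a ring carbonyl oxygen.

The product is a six-membered ring that runs C8, O6, C5, C4, C3, C7 and back to C8. Its methyl group sits on C8, next to the ring oxygen O6. The aryl group sits on C4, next to the carbonyl carbon C3. C5 and C7 each keep their hydrogen.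

Energies are electronic, at B3LYP-D3(BJ)/def2-SVP in the gas phase, counted from the complex of the two partners; how far a bond has come means the share made of its change in Wiberg bond order between the path's two ends. 23.2 kcal/mol up to the saddle point, -56.0 kcal/mol from end to end of the path. At the saddle point O6-C5 measures 2.06 Å (bond order 0.27) and C3-C4 measures 2.21 Å (bond order 0.26). 24%: so far, on the mean, the two forming bonds have come at the saddle point; over 102 steps of the class, computed alike, the median is 24%, and the middle eight tenths run from 15% to 27%: this step lies inside that span. Up to a reaction energy of -58.8 kcal/mol, their median, these steps make up the more downhill half, with saddle points at a median of 21%; the other half at 26%: in this class the bonds have come less far at the saddle points of the more downhill steps; this step is of the less downhill half. Three classes, computed alike and ordered by their median reaction energies, each with that median and, behind it, the median of how far the bonds have come at its saddle points: this step's own class, 102 steps: -58.8 kcal/mol, 24%; 174 steps of the kind a 6 pi electrocyclic ring closure: -22.7 kcal/mol, 40%; 61 steps of the kind a Chugaev elimination: +3.3 kcal/mol, 45%. Of every 100 steps of this step's class 0 have the bond in O6-C5's place further along at the saddle point, 81 the one in C3-C4's place, and in 19 the two are level or no call can be made; in this step the two are level. In this step's class the bonds have come within 9 points of the class's median in eight of ten or more of the steps: so much to allow for on a next step of the class; less far the more downhill that next step is.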